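`C[C@@H:7]1[CH:9]=[C:8](Cl)[CH2:6][S:4]1(=O)=O>>C/[CH:7]=[CH:9]/[C:8](Cl)=[CH2:6].O=[S:4]=O`

`C[C@H:7]1[CH:9]=[C:8](C2CCC2)[CH2:6][S:4]1(=O)=O>>C/[CH:7]=[CH:9]/[C:8](C1CCC1)=[CH2:6].O=[S:4]=O`

The two reactions shown share their class: either one, taken from left to right as drawn, is a cheletropic loss of sulfur dioxide from a 3-sulfolene to a diene.

Both the chloro member and the cyclobutyl member have one molecule on the left-hand side, a five-membered ring of one sulfur atom and four carbon atoms, and two molecules on the right-hand side, an open-chain diene and sulfur dioxide. Around the ring on the left-hand side the atoms run S4, C7, C9, C8, C6 and back to S4; S4 carries the two oxygen atoms, C7 a methyl group, and C9 and C8 share the ring's double bond. In both reactions C7-S4 and C6-S4 break, so the right-hand side has S4 in a molecule of its own and an open carbon chain. C7-C9 rises to a double bond, C8-C6 rises to a double bond, and C9-C8 drops to a single bond. The one group that is changed stands on C8, itself an atom whose bonds to C9 and C6 change: a chlorine atom in the chloro member, a cyclobutyl ring in the cyclobutyl member. On the left-hand side C8 is next to C6, the atom that loses its bond to S4, and two bonds from S4. On the right-hand side C8 is an inner atom of the diene, next to the methylene end at C6.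

The same structures, optimised at B3LYP-D3(BJ)/def2-SVP, are used for both kinds of energy, and the harmonic frequencies come from that level; which member has the lower, that is the more negative, reaction energy is said only for differences above 1.0 kcal/mol; right-hand side less left-hand side, taken between the separate, relaxed molecules of the two sides: that is either member's reaction energy; the level B3LYP-D3(BJ)/def2-SVP and the gas phase are common to the four reaction energies; the conditions behind a free energy are an ideal gas at 1 atm for each molecule, and 298.15 K; both reactions split one molecule into two; the entropy gained with the new free motion enters only the free energy, with a minus sign.

In electronic energy the reaction energy of the chloro member is 5.6 kcal/mol and that of the cyclobutyl member 10.0 kcal/mol; the difference comes to 4.4 kcal/mol, and the lower value belongs to the chloro member.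

For the reaction energy in free energy the calculation returns -11.1 kcal/mol for the chloro member and -6.4 kcal/mol for the cyclobutyl member: the chloro member is lower in reaction energy by 4.7 kcal/mol.

The difference, the cyclobutyl member's reaction energy less the chloro member's, is what a formal exchange would cost or give: the cyclobutyl member's reaction forwards together with the chloro member's backwards.

The chloro member's reaction energy shifts by -16.7 kcal/mol between electronic energy and free energy; the cyclobutyl member's shifts by -16.4 kcal/mol; that takes the difference from +4.4 kcal/mol to +4.7 kcal/mol: a change of 0.3 kcal/mol.

For this class the count runs over 365 pairs, which draw on 285 reactions: 0.4 kcal/mol is the median size of a difference's change, 16.4 kcal/mol that of a reaction energy's shift; in eight pairs out of ten the change is 0.8 kcal/mol or less; of 269 pairs with a lower member in electronic energy, that member is still the lower in free energy in 248, the other one in none, and the call is too close in 21; this pair is part of that count.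

If the pair is a new one of this class, no correction is applied: the difference in electronic energy is taken over in free energy, and eight times out of ten that misses by 0.8 kcal/mol or less; the ranking is kept in 248 of 269 ranked pairs; one reaction energy alone shifts by 16.4 kcal/mol in the median, at least double the 0.4 kcal/mol of a difference; what is measured is the change of the kind of energy, not the error of the harmonic treatment.

For this pair the rule is off by 0.3 kcal/mol, a miss within the 0.8 kcal/mol that covers eight pairs in ten; the ranking is the same both times: the chloro member lies lower in electronic energy and in free energy.

How often such an estimate holds was counted on some computed cases of the class; for further cases it may hold less often.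

The electronic reaction energies are better taken from ωB97M-V/def2-TZVP, which on the same geometries gives +14.9 kcal/mol for the chloro member and +18.8 kcal/mol for the cyclobutyl member. In free energy that makes +2.4 kcal/mol for the cyclobutyl member, which is uphill, not downhill.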